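Student: In `C[C@H:8](C=O)[CH2:2][N+:3](C)(C)[O-:1]>>C[C:8](C=O)=[CH2:2].C[N:3](C)[OH:1]`, which bonds change, and what stands on each side?

Tutor: Take the bonds to be made and broken: H8-O1 forms, while H8-C8 and C2-N3 break. As drawn, from left to right, this step is a Cope elimination. The left side holds one molecule, `C[C@H:8](C=O)[CH2:2][N+:3](C)(C)[O-:1]`, an amine oxide. In it N3 carries a formal positive charge and O1 a formal negative charge. C2 is a methylene carbon bonded to N3. C8 is a stereocentre as drawn, and it bears H8, the aldehyde group and a methyl group. The right side holds two molecules. One is `[CH2:2]=[C:8](C)C=O`, an aldehyde, and in this molecule C8 is no longer a stereocentre. Here C8-C2 rises to a double bond, and C2 is a methylene end. The other molecule is `C[N:3](C)[OH:1]`, a hydroxylamine. N3 and O1 carry no formal charge on this side. The level is B3LYP-D3(BJ)/def2-SVP in the gas phase, for geometries and harmonic frequencies too; the class is one in which one molecule becomes two; both reaction energies are differences between the separate, relaxed molecules of the two sides, product side less reactant side; free energies are for ideal gases at 298.15 K, each species at 1 atm. The electronic reaction energy of this step, 3.8 kcal/mol, becomes -13.8 kcal/mol in free energy: the correction amounts to -17.6 kcal/mol. The entropy term alone comes to -14.5 kcal/mol: two molecules move and turn freely where one did, and what was vibration is now free motion; the remaining -3.1 kcal/mol of the correction comes from zero-point energy and thermal enthalpy. Across all classes, over 8,144 computed steps in which one molecule becomes two (none larger than 24 non-hydrogen atoms), the median correction is -15.1 kcal/mol, four in five from -17.1 kcal/mol to -13.3 kcal/mol; for a step whose class is not counted, that gives: electronic reaction energy less 15.1 kcal/mol, margin 2.0 kcal/mol. That margin comes from the steps counted, most of which lose a small molecule, and does not hold for every class: many steps that split a molecule take off about 18 kcal/mol. Narrowed to this class (66 counted steps) the median correction is -17.1 kcal/mol and four in five fall between -18.4 kcal/mol and -16.2 kcal/mol; this step's own correction lies inside that range. On a further step of the class the estimate of the reaction energy in free energy is its electronic reaction energy less 17.1 kcal/mol, give or take 1.3 kcal/mol (how far that range reaches from its median); the two margins come from how far the corrections scatter; the error of the level itself is in neither. For this step the coarser estimate is -11.3 kcal/mol, the computed value -13.8 kcal/mol: 2.5 kcal/mol away, outside the coarser rule's margin of 2.0 kcal/mol. Worked with the class's median, 3.8 kcal/mol less 17.1 kcal/mol comes to -13.3 kcal/mol, 0.5 kcal/mol from the computed -13.8 kcal/mol, inside the class's margin of 1.3 kcal/mol; here the class's rule comes nearer.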